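Start with the groups on the reacting atoms in `COC(=O)C[C:1](=[CH2:4])[N-:5][N+:6]#[C:2]C>>COC(=O)C[C:1]1=[N:5][N:6]=[C:2](C)[CH2:4]1`. C2 carries a methyl group and is joined by a triple bond to N6, which bears a formal positive charge. N5, next to it, bears a formal negative charge and is joined to C1. C1 holds the bare methylene end C4 through a double bond, and it also carries a side chain: one methylene, then the methyl ester. As drawn, C2-C4 forms, C1-C4 drops to a single bond, N5-C1 rises to a double bond, and C2-N6 goes from triple to double. The product `COC(=O)CC1=NN=C(C)C1` holds a ring of five atoms.

The step drawn here, read from left to right, is a 1,5-electrocyclisation of an N-vinyl nitrile imine.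

How high is the climb from the open chain to the ring? How far does that number move when the kind of energy changes? And how far when the same geometries are read with other methods?

Now the height itself. The level is ωB97M-V/def2-TZVP//B3LYP-D3(BJ)/def2-SVP in the gas phase and the energies are given in electronic energy, unless something else is named; a barrier is counted from the reactant at its lowest located minimum. The calculation finds a 14.7 kcal/mol barrier in electronic energy above the reactant at its lowest located minimum at ωB97M-V/def2-TZVP//B3LYP-D3(BJ)/def2-SVP in the gas phase.

Now go through the kinds of energy one at a time. Next comes a 14.0 kcal/mol barrier in electronic energy with zero-point energy above the reactant at its lowest located minimum at ωB97M-V/def2-TZVP//B3LYP-D3(BJ)/def2-SVP in the gas phase. Going from electronic energy to electronic energy with zero-point energy at B3LYP-D3(BJ)/def2-SVP in the gas phase moves the barrier, counted from the reactant at its lowest located minimum, by 0.7 kcal/mol, which counts as about the same.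

The enthalpy of activation is the heat content of the saddle point minus that of the reactant, thermal motion included and entropy left out. The step has a 13.5 kcal/mol barrier in enthalpy above the reactant at its lowest located minimum at ωB97M-V/def2-TZVP//B3LYP-D3(BJ)/def2-SVP in the gas phase. Going from electronic energy to enthalpy at B3LYP-D3(BJ)/def2-SVP in the gas phase lowers the barrier, counted from the reactant at its lowest located minimum, by 1.2 kcal/mol.

Free energy comes next, with two treatments of the low modes and two standard states. The harmonic treatment gives a 13.9 kcal/mol barrier in free energy (harmonic, 1 atm) above the reactant at its lowest located minimum at ωB97M-V/def2-TZVP//B3LYP-D3(BJ)/def2-SVP in the gas phase. Going from electronic energy to free energy (harmonic, 1 atm) at B3LYP-D3(BJ)/def2-SVP in the gas phase moves the barrier, counted from the reactant at its lowest located minimum, by 0.8 kcal/mol, which counts as about the same. The Grimme treatment of the low modes gives a 14.3 kcal/mol barrier in free energy (low modes after Grimme, 1 atm) above the reactant at its lowest located minimum at ωB97M-V/def2-TZVP//B3LYP-D3(BJ)/def2-SVP in the gas phase. Going from electronic energy to free energy (low modes after Grimme, 1 atm) at B3LYP-D3(BJ)/def2-SVP in the gas phase moves the barrier, counted from the reactant at its lowest located minimum, by 0.4 kcal/mol, which counts as about the same.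

Now change the standard state. The harmonic treatment gives a 13.9 kcal/mol barrier in free energy (harmonic, 1 M) above the reactant at its lowest located minimum at ωB97M-V/def2-TZVP//B3LYP-D3(BJ)/def2-SVP in the gas phase. Going from electronic energy to free energy (harmonic, 1 M) at B3LYP-D3(BJ)/def2-SVP in the gas phase moves the barrier, counted from the reactant at its lowest located minimum, by 0.8 kcal/mol, which counts as about the same. The Grimme treatment gives a 14.3 kcal/mol barrier in free energy (low modes after Grimme, 1 M) above the reactant at its lowest located minimum at ωB97M-V/def2-TZVP//B3LYP-D3(BJ)/def2-SVP in the gas phase. Going from electronic energy to free energy (low modes after Grimme, 1 M) at B3LYP-D3(BJ)/def2-SVP in the gas phase moves the barrier, counted from the reactant at its lowest located minimum, by 0.4 kcal/mol, which counts as about the same.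

Now keep the structures and swap the method. On the geometries optimised at B3LYP-D3(BJ)/def2-SVP, the saddle point's and those of the minima on both sides, the barrier in electronic energy above the reactant at its lowest located minimum in the gas phase comes to 18.7 kcal/mol at B3LYP-D3(BJ)/def2-SVP, 16.7 kcal/mol at B3LYP-D3(BJ)/6-31G(d), 17.0 kcal/mol at B3LYP-D3(BJ)/def2-TZVP, 17.6 kcal/mol at M06-2X/6-311+G(d,p) and 14.7 kcal/mol at ωB97M-V/def2-TZVP. Take the swaps one at a time. In electronic energy in the gas phase, the change from B3LYP-D3(BJ)/def2-SVP to B3LYP-D3(BJ)/6-31G(d)//B3LYP-D3(BJ)/def2-SVP lowers the barrier, counted from the reactant at its lowest located minimum, by 2.0 kcal/mol. Next, in electronic energy in the gas phase, the change from B3LYP-D3(BJ)/def2-SVP to B3LYP-D3(BJ)/def2-TZVP//B3LYP-D3(BJ)/def2-SVP lowers the barrier, counted from the reactant at its lowest located minimum, by 1.7 kcal/mol. Then, in electronic energy in the gas phase, the change from B3LYP-D3(BJ)/def2-SVP to M06-2X/6-311+G(d,p)//B3LYP-D3(BJ)/def2-SVP lowers the barrier, counted from the reactant at its lowest located minimum, by 1.1 kcal/mol.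

That leaves the far end of the path, the ring itself. The same step shows a reaction energy of -41.9 kcal/mol in electronic energy between the minima at the two ends of the path at B3LYP-D3(BJ)/def2-SVP in the gas phase. The step ends on a reaction energy of -52.4 kcal/mol in electronic energy between the minima at the two ends of the path at ωB97M-V/def2-TZVP//B3LYP-D3(BJ)/def2-SVP in the gas phase.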